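`F[C:4]1=[C:10](c2ccoc2)[O:3][C:6](=[O:5])[C:7]1=[O:8]`

The drawn molecule is a five-membered ring that holds one ring oxygen and two adjacent carbonyl groups. C4 bears the fluorine, and C10 bears a furan ring and is joined to the ring oxygen O3. C4-C10 is drawn as a double bond. C6 sits between O3 and C7, and these two carbons carry the carbonyl oxygens O5 and O8.

What has to change? The step in question is `F[C:4]1=[C:10](c2ccoc2)[O:3][C:6](=[O:5])[C:7]1=[O:8]>>[O+:5]#[C-:6].F[C:4]([C:10](c1ccoc1)=[O:3])=[C:7]=[O:8]`. The step drawn here, read from left to right, is a loss of carbon monoxide from a furan-2,3-dione to an alpha-oxoketene.

Both bonds that break, O3-C6 and C6-C7, end at C6, so C6 leaves the ring with O5. In the open product, C4-C10 drops to a single bond, O3-C10 rises to a double bond and C7-C4 rises to a double bond, while in the carbon monoxide O5-C6 rises to a triple bond.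

What should such a fragmentation cost? The forecaster pictured one extrusion with both bonds to C6 breaking in a single step. It reasoned that carbon monoxide would be an excellent fragment to lose, but it expected that breaking two bonds at once would still have to be paid for. The forecaster argued that the fluorine would withdraw density from the ring double bond and should raise the barrier. The forecaster expected the furan ring to stabilise the open product. The forecaster reasoned that two bonds would be traded for the strong bonds of carbon monoxide and the ketene. It expected the step to be uphill in electronic energy.

How high is the climb, then, and from what zero? Unless something else is named, an energy here is an electronic energy at ωB97M-V/def2-TZVP on geometries from B3LYP-D3(BJ)/def2-SVP in the gas phase and a barrier is counted from the reactant at its lowest located minimum. The calculation places the saddle point at a 32.3 kcal/mol barrier above the reactant at its lowest located minimum, in electronic energy at ωB97M-V/def2-TZVP//B3LYP-D3(BJ)/def2-SVP in the gas phase. The blind forecast of 34.0 kcal/mol for the barrier in electronic energy above the reactant at its lowest located minimum at ωB97M-V/def2-TZVP//B3LYP-D3(BJ)/def2-SVP in the gas phase was 1.7 kcal/mol too high, which counts as a hit.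

What if the count starts at the path's own end? Then the calculation has a 32.3 kcal/mol barrier above the minimum at the reactant end of the path, in electronic energy at ωB97M-V/def2-TZVP//B3LYP-D3(BJ)/def2-SVP in the gas phase.

Does the height depend on the functional and basis, with the geometries kept? The barrier in electronic energy above the reactant at its lowest located minimum in the gas phase, always with the saddle point and the minima on both sides as optimised at B3LYP-D3(BJ)/def2-SVP, comes to 34.6 kcal/mol at B3LYP-D3(BJ)/def2-SVP, 34.7 kcal/mol at M06-2X/6-31G(d), 34.0 kcal/mol at M06-2X/def2-TZVP, 38.6 kcal/mol at ωB97X-D/def2-SVP and 32.3 kcal/mol at ωB97M-V/def2-TZVP. Each shift still needs checking against the geometry's own method. From B3LYP-D3(BJ)/def2-SVP to M06-2X/6-31G(d)//B3LYP-D3(BJ)/def2-SVP the barrier, counted from the reactant at its lowest located minimum, moves by 0.1 kcal/mol: the two values count as about the same; both barriers are in electronic energy in the gas phase. From B3LYP-D3(BJ)/def2-SVP to M06-2X/def2-TZVP//B3LYP-D3(BJ)/def2-SVP the barrier, counted from the reactant at its lowest located minimum, moves by 0.6 kcal/mol: the two values count as about the same; both barriers are in electronic energy in the gas phase. From B3LYP-D3(BJ)/def2-SVP to ωB97X-D/def2-SVP//B3LYP-D3(BJ)/def2-SVP the barrier, counted from the reactant at its lowest located minimum, rises by 4.0 kcal/mol; both barriers are in electronic energy in the gas phase.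

What does a surrounding continuum do to the barrier? Going from the gas phase to a conductor-like polarizable continuum model of toluene at B3LYP-D3(BJ)/def2-SVP, in electronic energy, raises the barrier, counted from the reactant at its lowest located minimum, by 2.1 kcal/mol, and going from the gas phase to the SMD (solvation model based on density) continuum model of toluene at B3LYP-D3(BJ)/def2-SVP, in electronic energy, raises the barrier, counted from the reactant at its lowest located minimum, by 3.3 kcal/mol. Going from the gas phase to a conductor-like polarizable continuum model of acetonitrile at B3LYP-D3(BJ)/def2-SVP, in electronic energy, raises the barrier, counted from the reactant at its lowest located minimum, by 3.9 kcal/mol, and going from the gas phase to the SMD (solvation model based on density) continuum model of acetonitrile at B3LYP-D3(BJ)/def2-SVP, in electronic energy, raises the barrier, counted from the reactant at its lowest located minimum, by 5.5 kcal/mol.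

Where does the step lead? The path ends with a 21.1 kcal/mol reaction energy between the minima at the two ends of the path, in electronic energy at ωB97M-V/def2-TZVP//B3LYP-D3(BJ)/def2-SVP in the gas phase. The same path also carries a 27.8 kcal/mol reaction energy between the minima at the two ends of the path, in electronic energy at B3LYP-D3(BJ)/def2-SVP in the gas phase. Full separation brings a 22.2 kcal/mol reaction energy between the separate, relaxed molecules of the two sides, in electronic energy at ωB97M-V/def2-TZVP//B3LYP-D3(BJ)/def2-SVP in the gas phase. The blind forecast of 9.0 kcal/mol for the reaction energy in electronic energy between the separate, relaxed molecules of the two sides at ωB97M-V/def2-TZVP//B3LYP-D3(BJ)/def2-SVP in the gas phase was 13.2 kcal/mol too low.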